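Question: for the addition of `C/[CH:5]=[CH:7]\N` to `N=[C:4]=[O:8]`, which bonds change, and how high is the barrier when the same stationary points are evaluated at several levels of theory?

At the saddle point the reacting atoms C5, C4, O8 and C7 form a ring of four atoms. The labelled reaction is `C/[CH:5]=[CH:7]\N.N=[C:4]=[O:8]>>[H]/N=[C:4]1\[O:8][CH:7](N)[CH:5]1C`. In the reactant `C/[CH:5]=[CH:7]\N`, C5 bears a methyl group and C7 bears an amino group, and a double bond joins the two carbons. In the reactant `N=[C:4]=[O:8]`, C4 stands between a nitrogen and O8, with a double bond drawn to each. Two new bonds are needed to reach the product `[H]/N=[C:4]1\[O:8][CH:7](N)[CH:5]1C`. C5-C4 forms, joining the methyl-bearing carbon to the central carbon of the second reactant. C7-O8 forms, joining the amino-bearing carbon to the oxygen. Within the ring, C7-C5 drops to a single bond, and C4-O8 drops to a single bond as well. The double bond from C4 to nitrogen is drawn on both sides of the arrow and stays outside the ring.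

The structures give the bonds; they give no height for the climb. How high is the barrier at the level where the geometries were optimised? How does the number respond when the dispersion term is left out of the same functional, and what do two other functionals with another basis set give?

One convention comes before any number: energies are given in electronic energy at B3LYP-D3(BJ)/def2-SVP in the gas phase, unless something else is named, and a barrier is counted from the separated molecules. For the geometry's own level the calculation gives a barrier of 25.3 kcal/mol in electronic energy above the separated molecules at B3LYP-D3(BJ)/def2-SVP in the gas phase.

The optimised structures are kept as they are for all that comes next. Starting with the same functional and basis set, the calculation gives a barrier of 30.1 kcal/mol in electronic energy above the separated molecules at B3LYP/def2-SVP//B3LYP-D3(BJ)/def2-SVP in the gas phase. Set against the geometry's own level, going from B3LYP-D3(BJ)/def2-SVP to B3LYP/def2-SVP//B3LYP-D3(BJ)/def2-SVP, in electronic energy in the gas phase, raises the barrier, counted from the separated molecules, by 4.9 kcal/mol.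

The next functional comes with the other basis set, and here the calculation gives a barrier of 25.9 kcal/mol in electronic energy above the separated molecules at M06-2X/def2-TZVP//B3LYP-D3(BJ)/def2-SVP in the gas phase. As for the shift, going from B3LYP-D3(BJ)/def2-SVP to M06-2X/def2-TZVP//B3LYP-D3(BJ)/def2-SVP, in electronic energy in the gas phase, moves the barrier, counted from the separated molecules, by 0.7 kcal/mol, which counts as about the same.

For the remaining functional the calculation gives a barrier of 24.4 kcal/mol in electronic energy above the separated molecules at ωB97M-V/def2-TZVP//B3LYP-D3(BJ)/def2-SVP in the gas phase. As for its shift, going from B3LYP-D3(BJ)/def2-SVP to ωB97M-V/def2-TZVP//B3LYP-D3(BJ)/def2-SVP, in electronic energy in the gas phase, moves the barrier, counted from the separated molecules, by 0.8 kcal/mol, which counts as about the same.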